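Take the reaction as drawn: `C/[N:1]=[C:4](\c1ccoc1)[O:9][c:5]1ccccc1>>C[N:1]([C:4](c1ccoc1)=[O:9])[c:5]1ccccc1`. What sits on the atoms that matter? Start at N1, the nitrogen: on the left it carries a methyl group and a double bond to C4. C4 carries a furan ring, five-membered, with four carbons and one oxygen, joined through the carbon next but one to the ring oxygen. The third neighbour of C4 is O9, and O9 carries a phenyl ring through C5, the ring carbon bonded to that oxygen. So you have a chain of N1, C4, O9 and C5, with a methyl group at one end and a phenyl ring at the other.

Now look at the right-hand side. What has moved? The methyl group still sits on N1 and the furan ring still sits on C4, but the phenyl ring now hangs on N1 through C5, and O9 has C4 as its one neighbour. The left side is an aryl imidate, the right side an amide. Count the bonds at C5: one forms, to nitrogen, and one breaks, to oxygen. C4 keeps its three neighbours, while its double bond passes from the nitrogen side to the oxygen side. Does anything else change? Neither ring opens, no atom is gained or lost, and neither side carries a formal charge. The two sides are isomers, and C5 is the one ring atom whose neighbours change. Between O9 and N1 stands a single atom, C4, so the phenyl group shifts across that one carbon. How high is the pass for this shift?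

Each number in a solvent rests on single points at the gas-phase geometries, in electronic energy at B3LYP-D3(BJ)/def2-SVP, and is set against the gas phase; the barrier is counted from the minimum at the reactant end of the path; up to 0.5 kcal/mol counts as about the same. The calculation assigns this step a barrier of 39.7 kcal/mol in the gas phase. In acetonitrile the conductor-like model lowers the barrier by 1.7 kcal/mol and SMD lowers it by 2.2 kcal/mol. In toluene the conductor-like model lowers the barrier by 0.9 kcal/mol and SMD lowers it by 1.6 kcal/mol. Acetonitrile leaves the barrier 0.8 kcal/mol below where toluene leaves it, both in the conductor-like model. Charges are IAO charges. The labelled atoms are N1, the nitrogen bearing the methyl group; C4, the carbon bearing the furan ring; O9, the oxygen on C4; and C5, the phenyl carbon: C5-N1 forms, C5-O9 breaks, O9-C4 rises to a double bond and C4-N1 drops to a single bond. The labelled atoms bear about as much charge, whatever its sign, at the transition state as at the reactant end of the path. Of every 100 steps computed alike whose labelled atoms bear about as much charge, signs aside, at the transition state, acetonitrile in the conductor-like model lowers the barrier in 46, leaves it about the same in 36 and raises it in 18: this step is one of the 46 with the lower barrier; in SMD acetonitrile lowers this step's barrier.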